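Take the reaction as drawn, and read off the groups on and next to the reacting atoms: `C[Se@@:5](=[O:4])[CH2:7][CH2:6]c1cccc(Cl)c1>>C[Se:5][OH:4].Clc1cccc([CH:6]=[CH2:7])c1`. As drawn, from left to right, this step is a selenoxide syn elimination. What do you see at selenium? Se5 carries three things in the reactant: a methyl group, O4 through a double bond, and the methylene carbon C7. The drawing also specifies the configuration at Se5, which is a stereocentre. And what is next to C7? There you find C6, a benzylic carbon with two hydrogens, one of them named H6. C6 also bears a benzene ring, and that ring has a chlorine at the meta position relative to C6. The reactant is a single molecule, then, with a two-carbon chain between selenium and the ring.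

Which bonds change? Compare the two sides of the arrow, label by label. Where is H6 on the right? It stands on O4, so H6-C6 breaks and H6-O4 forms. Where is C7? It has parted from selenium, so C7-Se5 breaks. That makes two bonds that break and one that forms, and two molecules stand on the right. C6-C7 rises to a double bond. This new alkene has the chlorinated ring and one hydrogen on C6, and C7 is now a terminal methylene group. In the other product, Se5 bears the methyl group and a single bond to O4, and O4 now bears the former H6 as a hydroxyl group.

On geometries from B3LYP-D3(BJ)/def2-SVP throughout: electronic energies in the gas phase, with barriers from the reactant at its lowest located minimum. Between M06-2X/def2-TZVP and ωB97M-V/def2-TZVP this step's barrier moves by +1.0 kcal/mol: from 23.7 kcal/mol to 24.7 kcal/mol. Its class, 57 steps computed alike, has a median of +0.8 kcal/mol for that change, with eight of ten from +0.4 kcal/mol to +1.1 kcal/mol: this step lies inside that span. In eight of ten or more of these steps the class's median, added to the barrier at M06-2X/def2-TZVP, gave the barrier at ωB97M-V/def2-TZVP to within 0.4 kcal/mol: on a next step of the class computed alike allow for that much. For this step too the sum came within the allowance: 24.5 kcal/mol, 0.2 kcal/mol from its barrier at ωB97M-V/def2-TZVP; taken as it is, the barrier at M06-2X/def2-TZVP misses that at ωB97M-V/def2-TZVP by 1.0 kcal/mol; this step is one of the 57 steps counted.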